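Which bonds change in `[CH:5]#[N+:6][CH2-:1].Clc1ccccc1C[C:7]#[CH:2]>>Clc1ccccc1C[C:7]1=[CH:2][CH:5]=[N:6][CH2:1]1`, and how far does the barrier of this step depend on the kind of calculation? In the ylide, the methylene carbon C1 carries two hydrogens and the negative formal charge, and it is bonded to N6, which carries the positive formal charge. C5, at the other end of the ylide, carries one hydrogen and is triply bonded to N6. In the alkyne, C2 is the terminal carbon and carries one hydrogen. C7 carries a methylene group that leads to a benzene ring, and that ring has a chlorine on the carbon next to the point of attachment. As drawn, from left to right, this step is a 1,3-dipolar cycloaddition of a nitrile ylide to an alkyne. Two bonds form: C5-C2 joins the methine end of the ylide to the terminal alkyne carbon, and C1-C7 joins the methylene end of the ylide to the substituted alkyne carbon. C2-C7 drops to a double bond. New in the product is a five-membered ring of C7, C2, C5, N6 and C1, in which C5 now bears a double bond to N6 and no formal charge remains. Geometries from B3LYP-D3(BJ)/def2-SVP; on them electronic energies in the gas phase, barriers from the separated molecules. At B3LYP-D3(BJ)/def2-SVP this step's barrier is 6.7 kcal/mol, at B3LYP-D3(BJ)/def2-TZVP 8.7 kcal/mol: a move by +2.0 kcal/mol. Computed alike, 415 steps of its class show a median move of +1.6 kcal/mol; the middle eight tenths reach from +1.3 kcal/mol to +2.2 kcal/mol: this step lies inside that span. For a next step computed alike expect the barrier at B3LYP-D3(BJ)/def2-TZVP within 0.6 kcal/mol of its barrier at B3LYP-D3(BJ)/def2-SVP plus the class's median: eight of ten or more of the steps counted came within the allowance. With no median added, this step's two barriers, 6.7 kcal/mol and 8.7 kcal/mol, are 2.0 kcal/mol apart; once the median is added the distance is 0.4 kcal/mol (the sum: 8.3 kcal/mol): within the allowance. The 415 steps counted include this step.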